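Look at the drawn reactant with me, `FC(F)(F)[C:4]([S:8][CH2:6][CH:7]=[CH2:3])=[CH2:1]`. Sulfur S8 sits in the middle and carries two carbon arms. One arm is an allyl group: the methylene C6 is bonded to S8, then comes C7, then the terminal methylene C3. The other arm starts at C4, which bears the trifluoromethyl group and a double bond to the terminal methylene C1. Now look at the product, `FC(F)(F)[C:4](=[S:8])[CH2:1][CH2:3][CH:7]=[CH2:6]`. What has to happen? C1-C3 forms and S8-C6 breaks. Around them the drawn bonds shift: C4-S8 rises to a double bond, C6-C7 rises to a double bond, C1-C4 drops to a single bond, and C7-C3 drops to a single bond. Count the reacting atoms and you find that they make a ring of six at the transition state, and its shape is a chair.

What would you say from the structures alone? A forecaster who saw no number tried it. The forecaster reasoned that the whole shift would pass through one cyclic transition state with no intermediate. It reasoned that the trifluoromethyl group on C4 should steady negative charge gathering on sulfur as the sulfur-carbon bond stretches. The forecaster thought that sulfur makes long, weak bonds to carbon, so it expected S8-C6 to give way ahead of the closing of C1-C3. The forecaster judged product and reactant to be close in stability, so it expected a transition state near the middle of the path. For the barrier, the forecaster argued that a weak bond to sulfur should stretch readily and that the trifluoromethyl group should help the new thiocarbonyl end.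

Now walk along the computed path. Two conventions come before anything else: barriers are counted from the minimum at the reactant end of the path; unless something else is named they are given in electronic energy, in the gas phase, at B3LYP-D3(BJ)/def2-SVP. Also, the charges are IAO charges and the bond orders are of Wiberg's kind, in the IAO basis.

Where do the two ends C1 and C3 stand at the start of the stretch, and what does the sulfur-carbon bond look like there? In the calculation, 4% into the stretch of the path in which the bonds change, the electronic energy at B3LYP-D3(BJ)/def2-SVP in the gas phase stands at 4.7 kcal/mol above the minimum at the reactant end of the path; C1-C3 is 2.71 Å long (bond order 0.06), S8-C6 is 1.92 Å long (0.89).

How high is the top? The path passes over a barrier in electronic energy above the minimum at the reactant end of the path at B3LYP-D3(BJ)/def2-SVP in the gas phase that comes to 17.0 kcal/mol. Beside it, on the same geometries, stands a barrier in electronic energy above the minimum at the reactant end of the path at ωB97M-V/def2-TZVP//B3LYP-D3(BJ)/def2-SVP in the gas phase that comes to 23.3 kcal/mol. On the height, then, the blind forecast of 25.0 kcal/mol for the barrier in electronic energy above the minimum at the reactant end of the path at B3LYP-D3(BJ)/def2-SVP in the gas phase lies 8.0 kcal/mol over the calculated value.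

Where along the stretch is that top found? The transition state comes at 48% of the stretch of the path in which the bonds change. As to the position, the blind forecast that the transition state would be central holds: judged by how far the bond changes have come, the transition state is central.

Which of the two bonds moves first? S8-C6 and C1-C3 are about equally far along at the transition state. Concerning the sequence: the blind forecast that S8-C6 would change before C1-C3 along the path stays open: the calculation does not settle it.

Is there any halt on the way? The forecast that the path would run in one stage holds: the path runs in one stage.

Finally go to the product end and look again at the same two atom pairs, the new carbon-carbon link and the gap between sulfur and its former allyl carbon. At that end, 99% into the stretch of the path in which the bonds change, the electronic energy at B3LYP-D3(BJ)/def2-SVP in the gas phase stands at 1.4 kcal/mol above the minimum at the reactant end of the path; C1-C3 is 1.59 Å long (bond order 0.92), S8-C6 is 2.89 Å long (0.07).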